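`N#C[C:6]1(C#N)[CH2:8][N:4]1c1ccc(C=O)cc1`

Two cyano groups sit on C6, one ring carbon of the aziridine `N#C[C:6]1(C#N)[CH2:8][N:4]1c1ccc(C=O)cc1`. The other ring carbon, C8, is a methylene end with two hydrogens and no further group. The ring nitrogen, N4, bears an aryl group, a six-membered carbon ring that carries a formyl group para to N4. The three-membered ring holds C6, C8 and N4, so each of these atoms is bonded to the other two. C6 is a quaternary carbon: its four bonds go to two cyano carbons, to C8 and to N4. N4 has three single bonds and a lone pair, and the reactant has no formal charges. The step as drawn is `N#C[C:6]1(C#N)[CH2:8][N:4]1c1ccc(C=O)cc1>>N#C[C-:6](C#N)[N+:4](c1ccc(C=O)cc1)=[CH2:8]`. The atoms on the two sides are the same, so this is an isomerisation with no partner molecule. C6-C8 breaks, and the ring opens. N4 stays bonded to both carbons, which leaves a chain of C6, N4 and C8 with nitrogen in the middle. N4-C8 rises to a double bond, and N4 bears a formal positive charge in `[CH2:8]=[N+:4](c1ccc(C=O)cc1)[C-:6](C#N)C#N`. C6 bears a formal negative charge there and keeps both cyano groups, with three bonds and a lone pair. The electron count of the drawing runs as follows: the pair of the C6-C8 bond stays on C6, and the lone pair of N4 becomes the second bond to C8. The product is neutral overall, an azomethine ylide with its two formal charges on neighbouring atoms. The aryl group and its formyl group are the same on both sides as drawn, and no bond of theirs changes. How high is the saddle point between the closed ring and the open chain? Each number in a solvent rests on single points at the gas-phase geometries, in electronic energy at B3LYP-D3(BJ)/def2-SVP, and is set against the gas phase; the barrier is counted from the minimum at the reactant end of the path; up to 0.5 kcal/mol counts as about the same. In the calculation, the ring opening faces a barrier of 24.8 kcal/mol in the gas phase. For acetonitrile, the conductor-like model lowers the barrier by 2.0 kcal/mol; SMD lowers it by 1.9 kcal/mol. For toluene, the conductor-like model lowers the barrier by 0.9 kcal/mol; SMD lowers it by 1.2 kcal/mol. Of the two solvents in the conductor-like model, acetonitrile gives the lower barrier, by 1.1 kcal/mol. Charges are IAO charges. The labelled atoms are the ring nitrogen N4, the carbon C6 with its two cyano groups and the methylene carbon C8: C6-C8 breaks and N4-C8 rises to a double bond. Signs aside, the labelled atoms bear 0.15 e less charge at the transition state than at the reactant end of the path. In every 100 steps computed alike whose labelled atoms bear over 0.10 e less charge, signs aside, at the transition state, acetonitrile in the conductor-like model lowers the barrier in 31, raises it in 33 and leaves it about the same in 36: this step belongs to the 31 with the lower barrier; in SMD acetonitrile lowers this step's barrier. With the geometries unchanged, a better level, ωB97M-V/def2-TZVP, gives this step a gas-phase barrier of 33.1 kcal/mol.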